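I start with what is drawn. The quinone `O=C1C=C(Br)C(=O)[CH:4]=[CH:8]1` is a six-membered ring with two ketone groups. C4 and C8 are joined by a double bond, each carries one hydrogen, and each sits next to a ketone carbon. The bromine stands on the other double bond of the ring. The partner is `C[C:3](=[O:7])[O:5][OH:1]`, where O1 bears H1 and is tied to O5, and C3 carries O7 as its carbonyl oxygen.

What must happen? C8-O1 forms and C4-O1 forms, so a three-membered ring closes on the quinone. O1-O5 breaks. O1-H1 breaks and H1-O7 forms. C8-C4 drops to a single bond, as does C3-O7, and C3-O5 rises to a double bond. I end with `O=C1C(Br)=CC(=O)[C@@H]2O[C@H]12` and `CC(=O)O`.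

Now the height of the climb, judged from the structures alone. The forecaster reasoned that this oxygen transfer depends on a nucleophilic alkene. It reasoned that two neighbouring ketone groups and the distant bromine should leave the double bond a poor partner. The barrier was expected to stand above that of a simple alkene, and the missing polar solvent was expected to add to it. For the reaction energy, the forecaster argued that the weak peroxide bond should drive a strong release of energy. Lost conjugation and the new small ring were expected to trim that release somewhat.

I need a convention for what comes next: energies are given in electronic energy at ωB97M-V/def2-TZVP//B3LYP-D3(BJ)/def2-SVP in the gas phase, unless something else is named, and a barrier is counted from the separated molecules. At the saddle point I commit to a 29.7 kcal/mol barrier in electronic energy above the separated molecules at ωB97M-V/def2-TZVP//B3LYP-D3(BJ)/def2-SVP in the gas phase. The blind forecast of 28.0 kcal/mol for the barrier in electronic energy above the separated molecules at ωB97M-V/def2-TZVP//B3LYP-D3(BJ)/def2-SVP in the gas phase was 1.7 kcal/mol too low, which counts as a hit. The two sides of the step are separated by a reaction energy of -43.7 kcal/mol in electronic energy between the separate, relaxed molecules of the two sides at ωB97M-V/def2-TZVP//B3LYP-D3(BJ)/def2-SVP in the gas phase. On that quantity, the blind forecast of -50.0 kcal/mol for the reaction energy in electronic energy between the separate, relaxed molecules of the two sides at ωB97M-V/def2-TZVP//B3LYP-D3(BJ)/def2-SVP in the gas phase was 6.3 kcal/mol too low.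

Same saddle point, other levels. Side by side, on the geometries optimised at B3LYP-D3(BJ)/def2-SVP, the saddle point's and those of the minima on both sides, the barrier in electronic energy above the separated molecules in the gas phase comes to 17.8 kcal/mol at B3LYP-D3(BJ)/def2-SVP, 21.7 kcal/mol at B3LYP/6-31G(d), 34.2 kcal/mol at M06-2X/def2-TZVP, 23.1 kcal/mol at PBE0-D3(BJ)/def2-TZVP and 29.7 kcal/mol at ωB97M-V/def2-TZVP. I take the shifts one at a time. Going from B3LYP-D3(BJ)/def2-SVP to B3LYP/6-31G(d)//B3LYP-D3(BJ)/def2-SVP, in electronic energy in the gas phase, raises the barrier, counted from the separated molecules, by 3.9 kcal/mol. Next, going from B3LYP-D3(BJ)/def2-SVP to PBE0-D3(BJ)/def2-TZVP//B3LYP-D3(BJ)/def2-SVP, in electronic energy in the gas phase, raises the barrier, counted from the separated molecules, by 5.3 kcal/mol. Finally, going from B3LYP-D3(BJ)/def2-SVP to M06-2X/def2-TZVP//B3LYP-D3(BJ)/def2-SVP, in electronic energy in the gas phase, raises the barrier, counted from the separated molecules, by 16.5 kcal/mol.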